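Four atoms carry this step, `CC(=O)OC[C:8]1=[CH:1][C@H:5](C)[O:4]1>>CC(=O)OC[C:8](/[CH:1]=[CH:5]/C)=[O:4]`, and three of them bear something beyond the ring: C8 an acetoxymethyl group, C1 one hydrogen, and C5 one hydrogen and a methyl group. The step drawn here, read from left to right, is a four-electron ring opening of a 2H-oxete.

The starting molecule is built on a four-membered ring of one oxygen and three carbons. O4 is the ring oxygen, joined by single bonds to C8 and to C5. C8 and C1 share the ring's double bond, and C5 is the saturated ring carbon, joined to C1 by a single bond. The double bond therefore has the ring oxygen on its C8 end and a hydrogen on its C1 end. C5 is a stereocentre, and the drawing fixes one configuration there, with the methyl group, one hydrogen, C1 and O4 as its four neighbours. The acetoxymethyl group hangs from C8 through its methylene carbon, which is bonded to the ester oxygen of an acetate. That ester stands outside the four reacting atoms and is drawn the same on both sides of the arrow.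

One molecule goes in and one comes out, with the same atoms, so reactant and product are isomers. O4-C5 breaks, and this is the one bond that is lost outright. O4-C8 rises to a double bond. C8-C1 drops to a single bond. C1-C5 rises to a double bond. All of this belongs to the same step.

The product is an open-chain enone with the four-membered ring gone. The new ketone at C8 keeps the acetoxymethyl group, and the new alkene carries the methyl group at C5, drawn trans to the carbonyl carbon, with the stereocentre gone from the drawing.

B3LYP-D3(BJ)/def2-SVP for energies, geometries and harmonic frequencies alike, an ideal gas at 298.15 K and 1 atm; in this class one molecule passes through the saddle point, and barriers count from the reactant at its lowest located minimum. Added here are the changes in zero-point energy and thermal enthalpy and the entropy term, which is minus the temperature times the change in entropy. This reaction's barrier: 22.2 kcal/mol in electronic energy, 19.9 kcal/mol in free energy; the correction is -2.3 kcal/mol. The entropy term alone comes to -0.5 kcal/mol: a single molecule keeps its translation and nearly all its rotation on the way to the saddle point. 212 reactions counted for the class: a median correction of -1.9 kcal/mol, four in five between -2.6 kcal/mol and -1.0 kcal/mol; here it lies inside that range. A margin of 0.9 kcal/mol around the electronic barrier less 1.9 kcal/mol took in at least four in five of these reactions: keep it for a further reaction. Here: 22.2 kcal/mol less 1.9 kcal/mol leaves 20.3 kcal/mol, against 19.9 kcal/mol computed: 0.4 kcal/mol apart, inside the margin.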